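I take the step as drawn: `C[C:6](C)=[CH:9]F.Fc1cc(F)cc([C:5](=[O:1])[O:4][OH:8])c1>>C[C:6]1(C)[C@H:9](F)[O:8]1.Fc1cc(F)cc([C:5]([OH:1])=[O:4])c1`. The forecaster pictured one event in which every change would run at once. The step drawn here, read from left to right, is an epoxidation of an alkene by a peracid (the Prilezhaev reaction). Partner A is `C[C:6](C)=[CH:9]F`, which bears C6 and C9, and partner B is `[O:1]=[C:5]([O:4][OH:8])c1cc(F)cc(F)c1`, which bears O1, O4, C5, O8 and H8.

I read the structures. C6 bears two methyl groups, and C9 bears a fluorine. O8 carries H8 and is bonded to O4. O4 sits on C5, which also carries O1 as its carbonyl oxygen. The aryl ring bears two fluorines.

Back to the forecaster's reasoning. The forecaster argued that the two methyl groups would push electron density into the double bond. It reasoned that the fluorine on C9 would temper this only a little. The forecaster reasoned that the ring fluorines would make the terminal oxygen more electrophilic. It also reasoned that they would make the departing carboxylate a better leaving group. The forecaster inferred a lower barrier than an unsubstituted aryl ring would give. The forecaster expected the peroxide bond to do the most work. That bond should be stretched well past its resting length and still be unsevered. The proton should still sit mostly on O8. The forecaster expected the proton to finish its jump past the saddle point. The forecaster reasoned that the peroxide bond should be only partly broken and the new carbon-oxygen bonds still long. It concluded that the transition state would be central.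

I set that aside now and go through the calculation one item at a time. I begin with the peroxide link. The path opens with O8-O4 measuring 1.42 Å at the reactant end of the path, and the saddle point has O8-O4 measuring 1.81 Å at the transition state. The forecast of 1.88 Å for O8-O4 is 0.07 Å longer than the calculated value and counts as a hit.

Next I take the proton. On its old side I find O8-H8 measuring 0.99 Å at the reactant end of the path, and then O8-H8 measuring 1.01 Å at the transition state. Its new partner comes next. The saddle point holds H8-O1 measuring 1.65 Å. The forecast of 1.72 Å for H8-O1 is 0.07 Å longer than the calculated value and counts as a hit.

The oxygen must also reach the two alkene carbons. C9-O8 at the transition state, 2.07 Å, is shorter than C6-O8, 2.17 Å.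

Lengths alone give me no common scale, so I need one for all the bonds. By bond order is meant the Wiberg bond order in the IAO basis, by charge the IAO charge, at B3LYP-D3(BJ)/def2-SVP. I start with the bonds that are going. O8-O4 has covered 46% of the way to its product bond order at the transition state. O8-H8 has covered 8% of the way to its product bond order. Then I check the bonds that are coming. C9-O8 has covered 29% of the way to its product bond order. C6-O8 has covered 28% of the way to its product bond order. H8-O1 has covered 13% of the way to its product bond order. I settle on one figure for the whole set. On average the several forming and breaking bonds stand at 25% of their change in bond order. The blind forecast that the transition state would be central does not hold: the transition state is early.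

Now I follow the charge. Partner A has given up 0.35 e of charge at the transition state, and partner B has taken up 0.35 e of charge at the transition state. The frontier orbitals are my next stop. The gap from the HOMO of partner B to the LUMO of partner A at B3LYP-D3(BJ)/def2-SVP, 8.2 eV, is larger than the gap from the HOMO of partner A to the LUMO of partner B at B3LYP-D3(BJ)/def2-SVP, 4.2 eV.

Energy is the last question. What follows is electronic energy at ωB97M-V/def2-TZVP on geometries from B3LYP-D3(BJ)/def2-SVP in the gas phase, with each barrier counted from the separated molecules, wherever nothing else is named. For the whole step the calculation arrives at a reaction energy of -58.7 kcal/mol between the separate, relaxed molecules of the two sides, in electronic energy at ωB97M-V/def2-TZVP//B3LYP-D3(BJ)/def2-SVP in the gas phase. Then I split the cost of reaching the saddle point. The 1.5 kcal/mol of electronic energy to distort partner A, the 25.4 kcal/mol of electronic energy to distort partner B and the electronic interaction energy of -18.7 kcal/mol between them add up to the barrier of 8.2 kcal/mol in electronic energy above the separated molecules at B3LYP-D3(BJ)/def2-SVP in the gas phase. I finish with the height of the climb, level by level. The barrier in electronic energy above the separated molecules in the gas phase, always with the saddle point and the minima on both sides as optimised at B3LYP-D3(BJ)/def2-SVP, comes to 8.2 kcal/mol at B3LYP-D3(BJ)/def2-SVP, 21.4 kcal/mol at M06-2X/6-311+G(d,p), 11.7 kcal/mol at PBE0-D3(BJ)/def2-SVP, 17.1 kcal/mol at ωB97X-D/6-311+G(d,p) and 19.5 kcal/mol at ωB97M-V/def2-TZVP. The blind forecast of 14.0 kcal/mol for the barrier in electronic energy above the separated molecules at ωB97M-V/def2-TZVP//B3LYP-D3(BJ)/def2-SVP in the gas phase lies 5.5 kcal/mol under the calculated value.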